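Faced with the reaction `CC(=O)c1ccc(C[S:9]C)cc1.N#C[CH2:3][Br:7]>>CC(=O)c1ccc(C[S@+:9](C)[CH2:3]C#N)cc1.[Br-:7]`, the forecaster pictured the neutral sulfur S9 attacking the methylene carbon C3 and displacing bromide.

The step drawn here, read from left to right, is a bimolecular alkylation of a sulfide by an alkyl halide to a sulfonium salt.

Partner A is `C[S:9]Cc1ccc(C(C)=O)cc1`, which bears S9, and partner B is `N#C[CH2:3][Br:7]`, which bears C3 and Br7. In partner A, S9 carries a methyl group and a methylene group, and that methylene stands on a benzene ring with an acetyl group in the para position. In partner B, C3 carries the cyano group and Br7. Two neutral molecules stand on the left, a cation and an anion on the right. Between them, S9-C3 forms and C3-Br7 breaks.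

How high should the climb be? The forecaster reasoned that charge must be created from neutral partners, and that this would make the step costly without a polar surrounding. A polar surrounding should stabilise the developing ions. The cyano group beside C3 was thought to accept electron density during the attack, and bromide should leave well. The forecaster judged that the acetyl group would temper the donor strength of S9 only slightly, since its effect must pass through one saturated carbon. From these points the forecaster inferred a figure for the barrier.

How long should the two changing bonds be at the top? The forecaster reasoned from the bond length in sulfonium ions, which the forming S9-C3 should exceed at the saddle point. The forecaster expected C3-Br7 to be stretched beyond its starting length.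

What should the transition state look like? The forecaster judged that the two distances would be fairly balanced and that the transition state would be central.

Which pair of frontier orbitals lies closest? The computed orbitals put the HOMO of partner A at -6.4 eV at B3LYP-D3(BJ)/ma-def2-SVP (with p functions on hydrogen) opposite the LUMO of partner B at -1.8 eV at B3LYP-D3(BJ)/ma-def2-SVP (with p functions on hydrogen). The reverse pairing has the HOMO of partner B at -8.3 eV at B3LYP-D3(BJ)/ma-def2-SVP (with p functions on hydrogen) opposite the LUMO of partner A at -2.1 eV at B3LYP-D3(BJ)/ma-def2-SVP (with p functions on hydrogen). The gap from the HOMO of partner B to the LUMO of partner A at B3LYP-D3(BJ)/ma-def2-SVP (with p functions on hydrogen), 6.2 eV, is larger than the gap from the HOMO of partner A to the LUMO of partner B at B3LYP-D3(BJ)/ma-def2-SVP (with p functions on hydrogen), 4.5 eV.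

How high is the barrier in the calculation? What follows is electronic energy at ωB97M-V/def2-TZVP on geometries from B3LYP-D3(BJ)/ma-def2-SVP (with p functions on hydrogen) in a conductor-like polarizable continuum model of acetonitrile wherever nothing else is named, with each barrier counted from the separated molecules; the geometries were optimised in that medium too. With the saddle point and the minima on both sides kept as optimised at B3LYP-D3(BJ)/ma-def2-SVP (with p functions on hydrogen), the barrier in electronic energy above the separated molecules in a conductor-like polarizable continuum model of acetonitrile comes to 10.0 kcal/mol at B3LYP-D3(BJ)/ma-def2-SVP (with p functions on hydrogen), 10.0 kcal/mol at B3LYP-D3(BJ)/def2-TZVP, 18.1 kcal/mol at M06-2X/def2-TZVP, 19.6 kcal/mol at ωB97X-D/def2-TZVP and 19.3 kcal/mol at ωB97M-V/def2-TZVP. The blind forecast of 23.0 kcal/mol for the barrier in electronic energy above the separated molecules at ωB97M-V/def2-TZVP//B3LYP-D3(BJ)/ma-def2-SVP (with p functions on hydrogen) in a conductor-like polarizable continuum model of acetonitrile came out 3.7 kcal/mol too high.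

What does the surrounding contribute to that climb? Going from the gas phase to a conductor-like polarizable continuum model of acetonitrile at B3LYP-D3(BJ)/ma-def2-SVP (with p functions on hydrogen), both on the geometries optimised in a conductor-like polarizable continuum model of acetonitrile, in electronic energy, lowers the barrier, counted from the separated molecules, by 7.1 kcal/mol. With another continuum in place, going from the gas phase to a conductor-like polarizable continuum model of dichloromethane at B3LYP-D3(BJ)/ma-def2-SVP (with p functions on hydrogen), both on the geometries optimised in a conductor-like polarizable continuum model of acetonitrile, in electronic energy, lowers the barrier, counted from the separated molecules, by 6.2 kcal/mol. With a third, going from the gas phase to a conductor-like polarizable continuum model of water at B3LYP-D3(BJ)/ma-def2-SVP (with p functions on hydrogen), both on the geometries optimised in a conductor-like polarizable continuum model of acetonitrile, in electronic energy, lowers the barrier, counted from the separated molecules, by 7.3 kcal/mol.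

Where does the step come to rest? It closes with a reaction energy in electronic energy between the separate, relaxed molecules of the two sides at ωB97M-V/def2-TZVP//B3LYP-D3(BJ)/ma-def2-SVP (with p functions on hydrogen) in a conductor-like polarizable continuum model of acetonitrile that comes to -1.7 kcal/mol.

What is the saddle point like? The optimised structure has a single imaginary frequency of 413i cm-1. In that mode, of the stretching of the two forming and breaking bonds in the imaginary mode, S9-C3 makes up 53%, while of the stretching of the two forming and breaking bonds in the imaginary mode, C3-Br7 makes up 47%.

Now the sulfur side. The computed path has an S9-C3 distance of 1.83 Å at the product end of the path and an S9-C3 distance of 2.45 Å at the transition state. The forecast of 2.35 Å for S9-C3 came out 0.10 Å too short, which counts as a hit.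

The bromine side comes next. Here the optimised structures have a C3-Br7 distance of 1.98 Å at the reactant end of the path and a C3-Br7 distance of 2.52 Å at the transition state. The forecast of 2.45 Å for C3-Br7 came out 0.07 Å too short, which counts as a hit.

Which atoms carry the charge? Charges are IAO charges and bond orders are Wiberg bond orders in the IAO basis, at B3LYP-D3(BJ)/ma-def2-SVP (with p functions on hydrogen). The sulfur appears as S9 with a charge of 0.06 e at the reactant end of the path and as S9 with a charge of 0.35 e at the transition state. The carbon appears as C3 with a charge of -0.30 e at the reactant end of the path and as C3 with a charge of -0.22 e at the transition state. The bromine appears as Br7 with a charge of -0.04 e at the reactant end of the path and as Br7 with a charge of -0.55 e at the transition state. Across the two molecules, partner A has given up 0.43 e of charge at the transition state, and partner B has taken up 0.43 e of charge at the transition state.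

How far have the two bonds come at that point? The saddle point carries an S9-C3 bond order of 0.40 at the transition state and a C3-Br7 bond order of 0.43. S9-C3 has made 41% of its change in bond order, and C3-Br7 has made 56% of its change in bond order. On average the two forming and breaking bonds stand at 49% of their change in bond order, with a synchronicity of 0.84 at the transition state. Along the path the bonds change in one stage. The blind forecast that the transition state would be central holds: the transition state is central.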